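What does swapping the ethyl group on the furan for a methoxy group do to this cycloaddition with an aldehyde?

Let us start with what the drawing tells us, well ahead of any energy. Here is the methoxy reaction: `CO[c:7]1o[cH:9][cH:5][cH:1]1.Clc1ccccc1[CH:6]=[O:8]>>CO[C@@:7]12O[C@@H:9]([CH:5]=[CH:1]1)[C@H:6](c1ccccc1Cl)[O:8]2`. The methoxy furan is `COc1ccco1`. Its partner, the same aldehyde in both reactions, is `O=Cc1ccccc1Cl`, with a chlorine on the ring carbon next to the one that bears the aldehyde group. The other member uses `CCc1ccco1`, where an ethyl group stands in the same place.

Now look at which atoms react. Two bonds form: C9-C6 joins the unsubstituted furan carbon beside the ring oxygen to the aldehyde carbon, and C7-O8 joins the substituted furan carbon to the aldehyde oxygen. In the same step, C6-O8 drops to a single bond and C5-C1 rises to a double bond. So the changed group sits directly on an atom that gains a bond: C7 carries it, and nothing else differs between the two reactions.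

What might one conclude from the structures alone? The forecaster reasoned that an ethyl group would give C7 only a small inductive help. It reasoned that a methoxy group would act as a strong donor on the very carbon expected to take on cationic character. It reasoned that the same group would make C9 more nucleophilic toward C6. The forecaster concluded that the methoxy member would have the lower barrier, and it guessed a definite size for the gap between the two.

A word on how to read the energies: unless the sentence names something else, read every energy as electronic energy at ωB97M-V/def2-TZVP on geometries from B3LYP-D3(BJ)/def2-SVP in the gas phase and every barrier as measured from the separated molecules. The members are compared by their exo transition states, and the endo ones are left out. The blind forecast that the methoxy member would have the lower barrier holds: the barrier in electronic energy above the separated molecules at ωB97M-V/def2-TZVP//B3LYP-D3(BJ)/def2-SVP in the gas phase for the ethyl member, 19.4 kcal/mol, is higher than that for the methoxy member, 13.5 kcal/mol. On the size of the gap, the blind forecast of 4.0 kcal/mol for the gap by which the methoxy member would lie below the other, both barriers taken in electronic energy above the separated molecules at ωB97M-V/def2-TZVP//B3LYP-D3(BJ)/def2-SVP in the gas phase, came out 1.9 kcal/mol too small, which counts as a hit. Set as a single difference, the calculation says that the barrier in electronic energy above the separated molecules at ωB97M-V/def2-TZVP//B3LYP-D3(BJ)/def2-SVP in the gas phase of the methoxy member lies 5.9 kcal/mol below that of the ethyl member.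

Now look at each transition state in turn. By bond order is meant the Wiberg bond order in the IAO basis, by charge the IAO charge, at B3LYP-D3(BJ)/def2-SVP. The group sits on C7. The bond to ask about next is C7-O8, and beside it C9-C6, the other new bond. Comparing these two, at the transition state of the methoxy member, C9-C6 is further along than C7-O8. How evenly do the bonds change in each member? The synchronicity at the transition state of the methoxy member, 0.65, is smaller than that at the transition state of the ethyl member, 0.80. As to where each saddle point lies, the transition state is central in both members. Among the remaining quantities at this point of the path, the two members are about the same in the mean share of their change in bond order that the two forming bonds have made, the charge on C9 and the charge on C6, all at the transition state.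

Where does each step end? The reaction energy in electronic energy between the separate, relaxed molecules of the two sides at ωB97M-V/def2-TZVP//B3LYP-D3(BJ)/def2-SVP in the gas phase for the ethyl member, -1.3 kcal/mol, is higher than that for the methoxy member, -6.3 kcal/mol.

Back at the transition state, take C7, the carbon that bears the group: the charge on C7 at the transition state of the ethyl member, 0.33 e, is more negative than that at the transition state of the methoxy member, 0.49 e. Its new partner O8 comes next: the charge on O8 at the transition state of the ethyl member, -0.50 e, is more positive than that at the transition state of the methoxy member, -0.56 e.

Does the charge on O8 go along with the barrier in this pair?

In this pair the lower barrier in electronic energy above the separated molecules at ωB97M-V/def2-TZVP//B3LYP-D3(BJ)/def2-SVP in the gas phase goes with the more negative charge on O8 at the transition state.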